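In the reaction `C/[N:9]=[CH:8]/[O:4][c:7]1ncc(-c2ccncc2)cn1>>C[N:9]([CH:8]=[O:4])[c:7]1ncc(-c2ccncc2)cn1`, O4 stands between C8 and C7. C8 carries one hydrogen and a double bond to N9, and N9 carries a methyl group. C7 is a ring carbon of a pyrimidine and lies between the two ring nitrogens, and the carbon opposite it in the ring bears a pyridyl group. The new bond C7-N9 forms and C7-O4 breaks. O4-C8 rises to a double bond and C8-N9 drops to a single bond. The step drawn here, read from left to right, is a Chapman rearrangement.

From the structures one would expect the two ring nitrogens and the pyridyl group to pull electron density out of the ring and make C7 a good acceptor for N9. The forecaster reasoned that this should bring the barrier below that of a plain phenyl migration. The forecaster argued that the approach of N9 to C7 would also cost energy, since the ring would have to twist. The forecaster reasoned that the step should release energy, since the carbon-oxygen double bond of the formamide would be much stronger than the carbon-nitrogen double bond it replaces. It expected the new aryl-nitrogen bond to be somewhat stronger than the aryl-oxygen bond lost.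

Here the level is ωB97M-V/def2-TZVP//B3LYP-D3(BJ)/def2-SVP in the gas phase, energies are told in electronic energy and a barrier is measured from the reactant at its lowest located minimum, save where something else is named. The calculation finds a barrier of 33.8 kcal/mol in electronic energy above the reactant at its lowest located minimum at ωB97M-V/def2-TZVP//B3LYP-D3(BJ)/def2-SVP in the gas phase for the saddle point. The blind forecast of 32.0 kcal/mol for the barrier in electronic energy above the reactant at its lowest located minimum at ωB97M-V/def2-TZVP//B3LYP-D3(BJ)/def2-SVP in the gas phase proved 1.8 kcal/mol too low, which counts as a hit.

The kinds of energy can now be taken in turn. The zero-point term gives a barrier of 32.9 kcal/mol in electronic energy with zero-point energy above the reactant at its lowest located minimum at ωB97M-V/def2-TZVP//B3LYP-D3(BJ)/def2-SVP in the gas phase. Next comes a barrier of 32.7 kcal/mol in enthalpy above the reactant at its lowest located minimum at ωB97M-V/def2-TZVP//B3LYP-D3(BJ)/def2-SVP in the gas phase.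

The free energy of activation is the difference in Gibbs free energy between the transition state and the reactant, the quantity that enters the rate of a step. The harmonic treatment yields a barrier of 33.7 kcal/mol in free energy (harmonic, 1 atm) above the reactant at its lowest located minimum at ωB97M-V/def2-TZVP//B3LYP-D3(BJ)/def2-SVP in the gas phase. Going from electronic energy to free energy (harmonic, 1 atm) at B3LYP-D3(BJ)/def2-SVP in the gas phase moves the barrier, counted from the reactant at its lowest located minimum, by 0.1 kcal/mol: the two values count as about the same. A change of standard state gives a barrier of 33.7 kcal/mol in free energy (harmonic, 1 M) above the reactant at its lowest located minimum at ωB97M-V/def2-TZVP//B3LYP-D3(BJ)/def2-SVP in the gas phase. The treatment of the low modes gives a barrier of 33.4 kcal/mol in free energy (low modes after Grimme, 1 atm) above the reactant at its lowest located minimum at ωB97M-V/def2-TZVP//B3LYP-D3(BJ)/def2-SVP in the gas phase. Both changes applied at once give a barrier of 33.4 kcal/mol in free energy (low modes after Grimme, 1 M) above the reactant at its lowest located minimum at ωB97M-V/def2-TZVP//B3LYP-D3(BJ)/def2-SVP in the gas phase.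

The count can also begin at the minimum at the reactant end of the path, a starting point of its own. From there the climb comes to a barrier of 34.0 kcal/mol in electronic energy above the minimum at the reactant end of the path at ωB97M-V/def2-TZVP//B3LYP-D3(BJ)/def2-SVP in the gas phase.

The product remains. The path ends with a reaction energy of -16.5 kcal/mol in electronic energy between the minima at the two ends of the path at ωB97M-V/def2-TZVP//B3LYP-D3(BJ)/def2-SVP in the gas phase. A second value is a reaction energy of -20.2 kcal/mol in electronic energy between the minima at the two ends of the path at B3LYP-D3(BJ)/def2-SVP in the gas phase. The full step has a reaction energy of -24.2 kcal/mol in electronic energy between the reactant and the product, each at its lowest located minimum at ωB97M-V/def2-TZVP//B3LYP-D3(BJ)/def2-SVP in the gas phase. The blind forecast of -18.0 kcal/mol for the reaction energy in electronic energy between the reactant and the product, each at its lowest located minimum at ωB97M-V/def2-TZVP//B3LYP-D3(BJ)/def2-SVP in the gas phase proved 6.2 kcal/mol too high.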